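`COC[C:6]1=[CH:9][C@@H:4]([Si:5](C)(C)C)[CH:8]=[CH:2]1`

A trimethylsilyl group is bonded through Si5 to C4, and a methoxymethyl group is bonded to C6, in the step `COC[C:6]1=[CH:9][C@@H:4]([Si:5](C)(C)C)[CH:8]=[CH:2]1>>COC[C:6]1=[CH:2][C@H:8]([Si:5](C)(C)C)[CH:4]=[CH:9]1`. The step drawn here, read from left to right, is a [1,5]-sigmatropic shift of a silyl group around a cyclopentadiene ring. The reactant is a substituted cyclopentadiene, a five-membered carbon ring with two ring double bonds. Its ring runs C4, C9, C6, C2, C8 and back to C4. C4 is the saturated ring carbon: it bears Si5, with three methyl groups on silicon, and one hydrogen, and it is a stereocentre. The ring double bonds are C6-C9 and C2-C8, joined through the C2-C6 single bond. C9, C2 and C8 each carry one hydrogen, and C6 carries the methoxymethyl group. C4 has two ring neighbours, C9 and C8, and C8 is the carbon that receives silicon. The Si5-C4 bond breaks and the new Si5-C8 bond forms. In the ring, C2-C8 drops to a single bond, C2-C6 rises to a double bond, C6-C9 drops to a single bond and C4-C9 rises to a double bond. The C4-C8 bond is a single bond on both sides of the arrow. The product has its ring double bonds at C2-C6 and C4-C9, and C8 is now the saturated ring carbon, bearing Si5 and one hydrogen. Each saturated carbon stands two ring bonds from C6, through C9 in the reactant and through C2 in the product, so the two drawn molecules share one connectivity and carry opposite configurations at the silicon-bearing carbon: they are mirror images. The geometries come from B3LYP-D3(BJ)/def2-SVP; the barriers, electronic energies in the gas phase, count from the reactant at its lowest located minimum. 12.5 kcal/mol at M06-2X/def2-TZVP, 13.6 kcal/mol at ωB97M-V/def2-TZVP: this step's barrier moves by +1.1 kcal/mol between the two. The class's own record, 212 steps computed alike: a median move of +1.0 kcal/mol, eight of ten from +0.7 kcal/mol to +1.1 kcal/mol: this step lies at the upper edge of that span. Add the class's median to a barrier at M06-2X/def2-TZVP: in eight of ten or more of these steps the sum lay within 0.3 kcal/mol of the barrier at ωB97M-V/def2-TZVP; on a next step of the class allow for as much. Held against this step: the sum, 13.5 kcal/mol, lies 0.1 kcal/mol from the barrier at ωB97M-V/def2-TZVP, 13.6 kcal/mol: inside the allowance.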